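Student: If a paper quotes a barrier for this methyl shift, how far does that number depend on the level at which it was evaluated?

Tutor: Let us begin with the structures. The reactant `C[n:3]1nc[c:1]([CH3:4])[cH:7]1` is a five-membered ring with two adjacent nitrogen atoms. N3 carries a methyl group and is bonded to C7, a ring carbon that bears one hydrogen. C7 is bonded in turn to C1, and C1 carries the methyl carbon C4. In the product `C[N:3]1[N-]C=[C+:1][C@H:7]1[CH3:4]` the methyl group sits on C7, which is now a stereocentre with four single bonds. C1 is drawn with a positive formal charge, and the ring nitrogen next to N3 is drawn with a negative one. Reading the two drawings against each other, C1-C4 breaks and C7-C4 forms. C7-C1, part of the delocalised ring in the reactant, drops to a single bond in the product drawing. The methyl carbon moves between two carbons that are themselves bonded, so at the saddle point the reacting atoms C1, C4 and C7 form a ring of three atoms.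

Two questions are open. How high does the molecule have to climb to reach that saddle point? And how does the answer move when the energy is evaluated in another way on the same set of optimised structures?

A convention comes before any number: energies are given in electronic energy at B3LYP-D3(BJ)/def2-SVP in the gas phase, unless something else is named, and a barrier is counted from the minimum at the reactant end of the path.

For the geometry's own level the calculation gives a barrier of 96.6 kcal/mol in electronic energy above the minimum at the reactant end of the path at B3LYP-D3(BJ)/def2-SVP in the gas phase. The charge-separated product is reached with a reaction energy of 76.9 kcal/mol in electronic energy between the minima at the two ends of the path at B3LYP-D3(BJ)/def2-SVP in the gas phase.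

Now take the same functional and basis set and leave the dispersion correction aside. That evaluation yields a barrier of 97.4 kcal/mol in electronic energy above the minimum at the reactant end of the path at B3LYP/def2-SVP//B3LYP-D3(BJ)/def2-SVP in the gas phase. For the product side it yields a reaction energy of 77.6 kcal/mol in electronic energy between the minima at the two ends of the path at B3LYP/def2-SVP//B3LYP-D3(BJ)/def2-SVP in the gas phase. As for the correction itself, at B3LYP-D3(BJ)/def2-SVP, in electronic energy, the D3(BJ) dispersion term moves the barrier, counted from the minimum at the reactant end of the path, by 0.8 kcal/mol, which counts as about the same.

Next comes the other functional, paired with the other basis set. Here the calculation gives a barrier of 91.8 kcal/mol in electronic energy above the minimum at the reactant end of the path at ωB97M-V/def2-TZVP//B3LYP-D3(BJ)/def2-SVP in the gas phase. The step as a whole comes out with a reaction energy of 75.0 kcal/mol in electronic energy between the minima at the two ends of the path at ωB97M-V/def2-TZVP//B3LYP-D3(BJ)/def2-SVP in the gas phase. Set against the starting value, going from B3LYP-D3(BJ)/def2-SVP to ωB97M-V/def2-TZVP//B3LYP-D3(BJ)/def2-SVP, in electronic energy in the gas phase, lowers the barrier, counted from the minimum at the reactant end of the path, by 4.8 kcal/mol.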